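Good, let us start with the drawings, and keep the energies aside for a moment. Here is the first reaction: `CC(=O)OC[C:8](=[O:5])[CH:10]=[C:2]=[O:1].[CH:4]#[CH:9]>>CC(=O)OC[c:8]1[o:5][cH:4][cH:9][c:2](=[O:1])[cH:10]1`. And here is the second: `F[C:8]([CH:10]=[C:2]=[O:1])=[O:5].[CH:4]#[CH:9]>>F[c:8]1[cH:10][c:2](=[O:1])[cH:9][cH:4][o:5]1`.

What sits on the reacting atoms? In both reactions, O5 is the carbonyl oxygen on C8, C10 links C8 to the ketene carbon C2, and C2 carries O1. Acetylene brings C4 and C9. Two bonds form, O5-C4 and C2-C9. Each product as drawn holds a six-membered ring of five carbons and one oxygen.

Now find the one difference. It stands on C8, the atom bonded to O5. The fluoro member has fluorine directly on C8. The acetoxymethyl member has a methylene carbon there, and the ester oxygen sits on that methylene carbon. So you are looking at a change next to one end of a forming bond, and C10 lies between C8 and the end of the other.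

What would you make of that from the structures alone? The forecaster reasoned that the acetoxymethyl group would act on C8 only through a weak inductive pull. It expected fluorine to lower the acceptor orbital spread over O5, C8, C10 and C2, and it thought this would make C2 more electrophilic toward C9. The forecaster reasoned that lone-pair donation from fluorine would partly oppose that effect. It concluded that the fluoro member would have the lower barrier. The two opposing effects should keep the gap between the members in check, it argued.

So, how do the two barriers compare? Energies are given in electronic energy at ωB97M-V/def2-TZVP//B3LYP-D3(BJ)/def2-SVP in the gas phase, unless something else is named, and a barrier is counted from the separated molecules. On the ordering of the two members, the blind forecast that the fluoro member would have the lower barrier does not hold: the barrier in electronic energy above the separated molecules at ωB97M-V/def2-TZVP//B3LYP-D3(BJ)/def2-SVP in the gas phase for the acetoxymethyl member, 22.5 kcal/mol, is lower than that for the fluoro member, 24.1 kcal/mol. The barrier in electronic energy above the separated molecules at ωB97M-V/def2-TZVP//B3LYP-D3(BJ)/def2-SVP in the gas phase of the fluoro member lies 1.6 kcal/mol above that of the acetoxymethyl member. As for the size of the gap, the blind forecast of 1.5 kcal/mol for the gap by which the fluoro member would lie below the other, both barriers taken in electronic energy above the separated molecules at ωB97M-V/def2-TZVP//B3LYP-D3(BJ)/def2-SVP in the gas phase, came out 3.1 kcal/mol too large.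

What do the two transition states look like? The acetoxymethyl member has 2.19 Å for O5-C4 and 2.09 Å for C2-C9 at the transition state of the acetoxymethyl member, and the fluoro member has 2.21 Å for O5-C4 and 2.04 Å for C2-C9 at the transition state of the fluoro member. The bond orders are of Wiberg's kind, in the IAO basis, at B3LYP-D3(BJ)/def2-SVP.

Take the bond at O5 now, the atom attached to the carbon that carries the group. The two members are about the same in the O5-C4 distance, the share of its change in bond order that O5-C4 has made and the share of its change in bond order that C2-C9 has made, all at the transition state.

Then go to the other end of the diene, where C9 meets C2. C2-C9 at the transition state of the fluoro member, 2.04 Å, is shorter than that bond at the transition state of the acetoxymethyl member, 2.09 Å. Within the fluoro member, C2-C9 is further along than O5-C4 at the transition state of the fluoro member. And where do the two sit on the path? The transition state is early in both members.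

Where does the step end? The reaction energy in electronic energy between the separate, relaxed molecules of the two sides at ωB97M-V/def2-TZVP//B3LYP-D3(BJ)/def2-SVP in the gas phase for the fluoro member, -43.9 kcal/mol, is higher than that for the acetoxymethyl member, -56.4 kcal/mol.

And the barriers at the level used for the geometries? The barrier in electronic energy above the separated molecules at B3LYP-D3(BJ)/def2-SVP in the gas phase for the acetoxymethyl member, 15.9 kcal/mol, and that for the fluoro member, 16.2 kcal/mol, are about the same.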